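Which bonds have to be made and broken, atom by atom, in `[N-:9]=[N+:8]=[O:4].CCOC(=O)/[CH:7]=[CH:3]/C>>CCOC(=O)[C@H:7]1[O:4][N:8]=[N:9][C@@H:3]1C`? As drawn, from left to right, this step is a 1,3-dipolar cycloaddition of nitrous oxide to an alkene. Two bonds form, O4-C7 and N9-C3. C7-C3 drops to a single bond, and O4-N8 drops to a single bond. Neither of these two parts its atoms, so every bond drawn on the left still links the same atoms on the right. N9-N8 is drawn double on both sides.

What does the small molecule bring to the reacting atoms? `[N-:9]=[N+:8]=[O:4]` is nitrous oxide, a chain of three atoms with O4 at one end, N8 in the middle and N9 at the other end. As drawn, N8 carries a formal positive charge, N9 a formal negative charge and O4 no formal charge. Nothing else is attached to this chain. Both new bonds start from its end atoms, and N8 gains no new partner.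

What sits on the alkene? In `C/[CH:3]=[CH:7]/C(=O)OCC`, the double bond joins C7 and C3, and it is drawn trans. C7 bears one hydrogen and an ethyl ester group, attached through the carbonyl carbon of the ester. C3 bears one hydrogen and a methyl group. The ethyl group stands on the single-bonded oxygen of the ester, and that oxygen is no reacting atom. The two alkene carbons therefore differ, and the drawing says which goes where: O4 joins the ester-bearing C7, and N9 joins the methyl-bearing C3.

What does the product look like? `CCOC(=O)[C@H:7]1[O:4][N:8]=[N:9][C@@H:3]1C` holds a five-membered ring, running from C7 through O4, N8, N9 and C3 back to C7. Its one double bond links N8 and N9, and it carries no formal charges. C7 and C3 are now stereocentres. The ester group stands on C7, beside the ring oxygen O4, and the methyl group stands on C3, beside the ring nitrogen N9.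

What shape do the reacting atoms take at the saddle point? They form a ring of five atoms. The ester group is s-cis: its carbonyl oxygen lies on the same side of its bond to C7 as the double bond C7-C3.

How far a bond has come means the share that it has made of its change in Wiberg bond order between the path's two ends; energies are electronic, at B3LYP-D3(BJ)/def2-SVP, in the gas phase, counted from the complex of the two partners. This step's barrier is 30.1 kcal/mol and its reaction energy +2.7 kcal/mol. At the saddle point O4-C7 measures 2.10 Å (bond order 0.33) and N9-C3 measures 1.92 Å (bond order 0.48). There the two forming bonds have come 43% of their way on the mean; in its class, 79 steps computed alike, the median is 42% and eight of ten lie between 38% and 45%: this step lies inside that span. Up to a reaction energy of +0.9 kcal/mol, their median, these steps make up the half with the lower reaction energies, with saddle points at a median of 40%; the other half at 44%: in this class the bonds have come less far at the saddle points of the steps with the lower reaction energies; this step is of the half with the higher reaction energies. Its class beside two others computed alike, in the order of their median reaction energies; each gives that median and the median of how far the bonds have come at the saddle points: 40 steps of the kind an addition of a singlet carbene to an alkene (cyclopropanation): -47.4 kcal/mol, 34%; 119 steps of the kind a [2+2] cycloaddition of two ketenes to a 4-alkylidene beta-lactone (the diketene type): -30.8 kcal/mol, 33%; this step's own class, 79 steps: +0.9 kcal/mol, 42%. On a next step of this step's class allow for 4 points to either side of the class's median: eight of ten or more of its steps lie within that; less far the lower that next step's reaction energy. This step's reaction energy is better taken from ωB97M-V/def2-TZVP, which on the same geometries gives -4.0 kcal/mol. Whether the step is uphill or downhill therefore depends on the level. At ωB97M-V/def2-TZVP the median reaction energy for this step's class would be about -5 kcal/mol in place of +0.9 kcal/mol, so over half of the steps counted for it are downhill, not uphill.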